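Reading the groups off `CS[B:2](SC)[CH2:7][C:6](C)=[O:1]>>CS[B:2](SC)[O:1][C:6](C)=[CH2:7]`: boron B2 carries two methylthio groups, the carbonyl carbon C6 carries a methyl group, and C7, between B2 and C6, is a methylene. The step drawn here, read from left to right, is a 1,3-shift of boron from carbon to oxygen in an alpha-boryl ketone.

The reactant is an open chain with no formal charge anywhere. B2 has three neighbours: the two sulfur atoms and C7. C7 has four: B2, C6 and its two hydrogens. C6 has three: C7, the methyl carbon and O1, with a double bond to O1. O1 is bonded to C6 alone. So the reacting atoms read as a chain B2, C7, C6, O1, with boron at one end and oxygen at the other, and B2 and O1 share no bond in the reactant.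

Four bonds change among these four atoms: one forms, one breaks, and two change order. B2-O1 forms. B2-C7 breaks. C7-C6 rises to a double bond. C6-O1 drops to a single bond.

The rest of the molecule is untouched as drawn. Both methylthio groups remain on B2, the methyl group remains on C6, and both hydrogens remain on C7. Every atom of the reactant appears in the product, and no second molecule takes part.

What is new in the product `[CH2:7]=[C:6](C)[O:1][B:2](SC)SC` is the oxygen link between boron and carbon: B2 now bears O1 and the two sulfur atoms, O1 bears B2 and C6, and C7 is a terminal methylene on a carbon-carbon double bond.

In this class one molecule passes through the saddle point; level, geometries and harmonic frequencies: B3LYP-D3(BJ)/def2-SVP, gas phase; both barriers count from the reactant at its lowest located minimum. Zero-point energy is what a molecule's vibrations keep at absolute zero; a barrier takes in its change from starting point to saddle point. A correction of -1.9 kcal/mol leads from 27.7 kcal/mol in electronic energy to 25.8 kcal/mol with zero-point energy. Four in five of 59 counted reactions of the class show a correction from -2.0 kcal/mol to -0.1 kcal/mol, median -0.8 kcal/mol. For a further reaction of the class: its electronic barrier less 0.8 kcal/mol, margin 1.2 kcal/mol: enough in at least four of five counted reactions. What the median correction gives here, 26.9 kcal/mol, misses the computed 25.8 kcal/mol by 1.1 kcal/mol: inside the margin.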